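Which bonds have to be made and which have to be broken in `c1cncc([CH2:9][C:6][Cl:4])c1>>c1cncc(/[CH:9]=[CH:6]\[Cl:4])c1`? H9-C6 forms and H9-C9 breaks: you watch one hydrogen, H9, and the two carbon atoms that hold it on the two sides of the arrow. As drawn, from left to right, this step is a 1,2-shift of hydrogen in a singlet carbene.

Let us go through the reactant, `[Cl:4][C:6][CH2:9]c1cccnc1`, atom by atom. What sits on C6? You find two neighbours as drawn, Cl4 and C9, and no hydrogen at all: this is the carbene centre of the molecule. What sits on C9? You count four neighbours: C6, H9, a second hydrogen that carries no label, and a carbon atom of a pyridine ring. The ring has six atoms, five of them carbon and one nitrogen. Where is the side chain attached? Walk round the ring from the nitrogen: the neighbouring ring carbon carries a hydrogen, and the next ring carbon along is the one that holds the side chain.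

Now turn to the product, `[Cl:4]/[CH:6]=[CH:9]\c1cccnc1`, an alkene that carries a chlorine. C6 holds Cl4, the former H9 and C9. C9 holds C6, its unnamed hydrogen and the ring. Count the hydrogens on the two carbons: C9 has two and C6 has none in the reactant, and each has one in the product. C9-C6 rises to a double bond. Cl4-C6 is drawn as a single bond on both sides of the arrow, and Cl4 stays on C6. The ring stays on C9. As drawn, the double bond of the product has the chlorine and the ring on the same side.

What stands at the reacting atoms, then? On the carbon that gives up H9 you have the pyridine ring and a hydrogen, and on the carbon that takes up H9 you have the chlorine. Where along the path from the carbene to the alkene does the saddle point lie, and where does this step stand among its like?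

Energies are electronic, at B3LYP-D3(BJ)/def2-SVP in the gas phase, counted from the minimum at the reactant end of the path; how far a bond has come means the share made of its change in Wiberg bond order between the path's two ends. The step has a barrier of 10.5 kcal/mol and a reaction energy of -63.9 kcal/mol. The saddle point has H9-C6 at 1.36 Å (bond order 0.41) and H9-C9 at 1.29 Å (bond order 0.49). There the two forming and breaking bonds have come 43% of their way on the mean; in its class, 74 steps computed alike, the median is 48% and eight of ten lie between 38% and 52%: this step lies inside that span. Of these steps the half with a reaction energy of -53.6 kcal/mol or under has its saddle points at a median of 44%, the other half at 51%: in this class the bonds have come less far at the saddle points of the more downhill steps; this step is of the more downhill half. Beside two other classes computed alike, from the most downhill on, each with its median reaction energy and the median of how far the bonds have come at its saddle points: this step's own class, 74 steps: -53.6 kcal/mol, 48%; 162 steps of the kind a [3,3]-sigmatropic rearrangement of an allylic cyanate or thiocyanate to an isocyanate or isothiocyanate: -29.8 kcal/mol, 38%; 382 steps of the kind a cheletropic loss of carbon monoxide from a cyclic ketone to a diene: +28.9 kcal/mol, 58%. Eight of ten or more of the steps of this step's class keep within 10 points of its median; allow for as much on a next step of the class; less far the more downhill that next step is.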